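One starting structure, `C[C@@H:8]1[CH:1]=[C:5](c2cccc([N+](=O)[O-])c2)[CH2:7][S:9]1(=O)=O`, and two ways out of it. The ring of the reactant has five atoms. It runs from S9 through C8, C1, C5 and C7 back to S9. C8 carries a methyl group and a hydrogen, C7 carries two hydrogens, and C5 carries the nitrophenyl ring. Both paths end with sulfur dioxide, `O=[S:9]=O`, split off. Two bonds break on each path: C8-S9 and C7-S9. On each path C8-C1 rises to a double bond, C5-C7 rises to a double bond, and C1-C5 drops to a single bond.

That list of bonds is common to both paths, and a sceptic has to look elsewhere for the fork. It lies in the name of the new alkene at C8-C1. The E-alkene path ends in `C=C(/C=C/C)c1cccc([N+](=O)[O-])c1`, the Z-alkene path in `C=C(/C=C\C)c1cccc([N+](=O)[O-])c1`. The drawings settle the bonds and the products, and they leave the rest open.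

To follow a breaking bond one needs a yardstick: here bond orders are Wiberg bond orders in the IAO basis, at B3LYP-D3(BJ)/def2-SVP. Now the open questions. The two carbons on S9 are unlike, so do their bonds to sulfur change alike? Does the name of the alkene touch the transition state at all, or the product alone? And how high is each barrier?

Take the E-alkene path. Its saddle point has C8-S9 at 2.48 Å and C7-S9 at 2.10 Å at the E-alkene transition state. Distances between unlike atoms can mislead, so which of the two bonds has really gone further? Here at the E-alkene transition state, C7-S9 is less advanced than C8-S9, and the two breaking bonds have made 51% of their change in bond order on average at the E-alkene transition state.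

The same questions go to the Z-alkene path. Its saddle point has C8-S9 at 2.50 Å and C7-S9 at 2.18 Å at the Z-alkene transition state. Of the two bonds, at the Z-alkene transition state, C8-S9 is further along than C7-S9, and the two breaking bonds have made 57% of their change in bond order on average at the Z-alkene transition state. Where do the two saddle points stand along their paths? The transition state is central in both paths.

Only now can heights be asked for, and the terms must be fixed beforehand: unless something else is named, an energy here is an electronic energy at ωB97M-V/def2-TZVP on geometries from B3LYP-D3(BJ)/def2-SVP in the gas phase, and a barrier is counted from the reactant at its lowest located minimum. What separates the two paths in energy? From the E-alkene path to the Z-alkene path the barrier in electronic energy above the reactant at its lowest located minimum at ωB97M-V/def2-TZVP//B3LYP-D3(BJ)/def2-SVP in the gas phase goes up by 5.6 kcal/mol, from 32.0 kcal/mol to 37.6 kcal/mol. On the fork itself, the E-alkene path is favoured over the Z-alkene path, of the paths computed.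

A careful reader checks one method against another. Does the order of the two paths hang on the method? The barrier in electronic energy above the reactant at its lowest located minimum at B3LYP-D3(BJ)/def2-SVP in the gas phase on the Z-alkene path, 23.4 kcal/mol, is higher than that on the E-alkene path, 19.0 kcal/mol.

What of the far side of each path, with the products apart? The reaction energy in electronic energy between the separate, relaxed molecules of the two sides at ωB97M-V/def2-TZVP//B3LYP-D3(BJ)/def2-SVP in the gas phase on the Z-alkene path, 19.5 kcal/mol, is higher than that on the E-alkene path, 17.2 kcal/mol.

That leaves the transition states themselves, and what has to be known is where they part. Set next to each other, the two paths are about the same in the C8-S9 distance and the synchronicity, all at the transition state. What remains to compare? The mean share of their change in bond order that the two breaking bonds have made at the E-alkene transition state, 51%, is smaller than that at the Z-alkene transition state, 57%. The other distance is the last place to look: C7-S9 at the Z-alkene transition state, 2.18 Å, is longer than that bond at the E-alkene transition state, 2.10 Å.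

Does the barrier go along with the C7-S9 distance at the transition state?

In this pair the lower barrier in electronic energy above the reactant at its lowest located minimum at ωB97M-V/def2-TZVP//B3LYP-D3(BJ)/def2-SVP in the gas phase goes with the shorter C7-S9 distance at the transition state.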